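A: The forecaster saw the structures and the bonds that change, and it saw no energy, length or bond order from the calculation. This is what lay before it: `C([NH2+:7][C@@:9](OCC(F)(F)F)([O-:3])[C@]1(CC)[C@](/C=C/c2ccccc2)(C=C(CC)[C@H]2[C@H]1[C@@H](C)C([C@@H]2C)=O)CC)CC.c1[nH:2][c:6](=[O:4])ccc1>>C(F)(F)(CO[C@:9]([C@]1(CC)[C@@](/C=C/c2ccccc2)(CC)C=C([C@@H]2[C@@H](C)C([C@@H]([C@@H]12)C)=O)CC)([NH:7]CCC)[OH:3])F.c1c[c:6]([OH:4])[n:2]cc1`.

B: What can anyone read off that drawing?

A: As drawn, the step is a proton relay via 2-pyridone which converts a zwitterionic tetrahedral adduct into the neutral one. C9 bears N7 with its positive charge, O3 with its negative charge and the trifluoroethoxy group. On the left H7 is bonded to N7, and H2 is bonded to N2 of the six-membered pyridone ring. Between the two sides O3-H2 and H7-O4 form, while N7-H7 and N2-H2 break.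

B: With only that in hand, how would someone reason toward the barrier?

A: The forecaster reasoned that the separated charges on N7 and O3 should be very costly in the gas phase. It expected the pyridone to bridge them, so the step should be strongly downhill. The forecaster judged that O3 should remain a strong base despite the trifluoroethoxy group. It argued that this downhill drive and the preorganised partners should hold the barrier down.

B: And what did it picture for the saddle point?

A: The forecaster expected the two transfers to be unequal. It reasoned that H2 should be largely bound to O3 at the saddle point, with that bond only modestly stretched beyond a normal hydroxyl length. It pictured the pyridone as a developing pyridonate that should pull H7 from N7. The forecaster expected N7-H7 to be clearly stretched, with H7 short of the midpoint.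

B: How high does the barrier lie, then?

A: The origin of the structures and energies is OrbMol v2, which is a neural network potential. Barriers count from the path's first minimum, in gas-phase electronic energy; at the reactant end the molecules form one complex. The computation shows a barrier of 4.3 kcal/mol. The blind guess of 2.5 kcal/mol for the barrier ended up 1.8 kcal/mol too low. The start is one located arrangement of the partners, in one conformer, which need not be the lowest.

B: Take the new bond to O3 next. How long is it?

A: The optimised structures carry an O3-H2 distance of 0.99 Å in the path's last minimum and an O3-H2 distance of 1.14 Å in the transition state. The forecast of 1.10 Å for O3-H2 came out 0.04 Å too short.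

B: What about the bond that H2 gives up on the pyridone?

A: Here the computed structures have N2-H2 of length 1.05 Å at the path's start and an N2-H2 distance of 1.35 Å in the transition structure. Wiberg bond orders come from GFN2-xTB. H2 stands between O3-H2 with a bond order of 0.51 in the transition state and N2-H2 with a bond order of 0.35. The two carbon-oxygen bonds appear as C9-O3 with a bond order of 1.15 and O4-C6 with a bond order of 1.38.

B: Now the other proton. Where is H7?

A: For H7 the calculation gives H7-O4 with a bond order of 0.17 and N7-H7 with a bond order of 0.71. At the pyridone oxygen the geometries hold an H7-O4 distance of 1.00 Å at the path's product end and an H7-O4 distance of 1.53 Å at the transition state. O3-H2 at the saddle, 1.14 Å, is shorter than H7-O4, 1.53 Å.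

B: And the bond that H7 gives up on the nitrogen of the adduct?

A: That bond appears as an N7-H7 distance of 1.04 Å at the path's reactant end and an N7-H7 distance of 1.09 Å at the saddle point. The forecast of 1.25 Å for N7-H7 lay 0.16 Å too long. The potential was fitted to ωB97M-V/def2-TZVPD. The energy of the saddle point was lowered by three tenths of a kcal/mol, a correction fitted to DFT on similar steps. The electronic energies hold no zero-point energy, while a hydrogen moves in this step.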